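Which bonds change when phenyldiazomethane meets this unsaturated aldehyde, and how does the step stand in its class? Let us begin with what sits at the reacting atoms in the drawing `c1ccc([CH:5]=[N+:4]=[N-:3])cc1.C/[CH:7]=[CH:1]\C=O>>C[C@@H:7]1[N:3]=[N:4][C@H:5](c2ccccc2)[C@@H:1]1C=O`: a phenyl group and one hydrogen on C5, a formyl group and one hydrogen on C1, a methyl group and one hydrogen on C7.

The step drawn here, read from left to right, is a 1,3-dipolar cycloaddition of a diazo compound to an alkene.

On the left stands `[N-:3]=[N+:4]=[CH:5]c1ccccc1`, phenyldiazomethane, a chain of C5, N4 and N3 with the formal positive charge on N4 and the formal negative charge on the end atom N3. Its partner `C/[CH:7]=[CH:1]\C=O` is an aldehyde with a carbon-carbon double bond between C1 and C7, and its methyl and formyl groups are drawn cis across that bond. On the right stands `C[C@@H:7]1[N:3]=[N:4][C@H:5](c2ccccc2)[C@@H:1]1C=O`, a single molecule with no formal charges, built on a ring of five atoms that runs C7, N3, N4, C5, C1 and holds a nitrogen-nitrogen double bond. The new bonds are C5-C1 and N3-C7. No link between two atoms is gone outright: C5-N4 drops to a single bond, and C1-C7 drops to a single bond. In the product, the phenyl and formyl groups stand on the neighbouring ring atoms C5 and C1, and C7 with its methyl group is bonded to N3. C1, C5 and C7 are each drawn as stereocentres.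

The energies are electronic, in the gas phase; reaction energies are differences between the separate, relaxed molecules of the two sides; the geometries come from B3LYP-D3(BJ)/def2-SVP and stay the same at both levels. From B3LYP/def2-SVP to B3LYP-D3(BJ)/def2-SVP this step's reaction energy goes from -15.2 kcal/mol to -24.6 kcal/mol, a shift of -9.4 kcal/mol. Among the 719 steps counted for this class, the shift has a median of -7.8 kcal/mol, eight of ten from -9.7 kcal/mol to -6.3 kcal/mol; among those counted, this step lies inside that span. With a further step of this class in hand, the estimate of the reaction energy at B3LYP-D3(BJ)/def2-SVP is the value at B3LYP/def2-SVP less 7.8 kcal/mol; the margin is 1.9 kcal/mol (how far the span above reaches from its median); the margin is on the shift between the two levels alone, not on how accurate either level is. Applied to this step, the rule turns -15.2 kcal/mol into -23.0 kcal/mol (less 7.8 kcal/mol); the value computed at B3LYP-D3(BJ)/def2-SVP is -24.6 kcal/mol; the difference, 1.6 kcal/mol, is inside the margin. This step's reaction energy is better taken from ωB97M-V/def2-TZVP, which on the same geometries gives -33.7 kcal/mol.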